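Notes for myself on this step, starting at the reactant end, where every bond is still as drawn: `F[C:9]F.C[Si](C)(C)[C:3]1=[CH:7]CCC1>>C[Si](C)(C)[C@:3]12CCC[C@H:7]1[C:9]2(F)F`

As drawn, from left to right, this step is an addition of a singlet carbene to an alkene (cyclopropanation).

One partner is `F[C:9]F`: a single carbon, C9, carrying two fluorines and bonded to nothing else. The other is `C[Si](C)(C)[C:3]1=[CH:7]CCC1`, a five-membered carbon ring with one double bond in it. That double bond joins C3 and C7. C3 carries the trimethylsilyl group and has no hydrogen; C7 carries one hydrogen. The three remaining ring atoms are methylene carbons, and as drawn their bonds stay the same. Both partners are neutral, with no formal charges drawn.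

On the product side, `C[Si](C)(C)[C@:3]12CCC[C@H:7]1[C:9]2(F)F`, C9 is bonded to both C3 and C7, so a ring closes across the old double bond. That new ring has three members and shares one edge with the five-membered ring. The two fluorines stay on their carbon and the trimethylsilyl group stays on its carbon. In the product C3 is bonded to silicon, C7, C9 and a ring methylene carbon, and C7 to hydrogen, C3, C9 and a ring methylene carbon. C9 ends with four bonds: two to fluorine, two to ring carbons. Reading the two sides against each other: two bonds form, C9-C3 and C9-C7, and C3-C7 drops to a single bond.

Note for later: unless something else is named, an energy here is an electronic energy at B3LYP-D3(BJ)/def2-SVP in the gas phase and a barrier is counted from the complex of the two partners. Also, the bond orders are of Wiberg's kind, in the IAO basis.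

Now the atoms to watch: C9 against C3 and against C7. 3% into the stretch of the path in which the bonds change, the electronic energy at B3LYP-D3(BJ)/def2-SVP in the gas phase stands at 1.2 kcal/mol above the complex of the two partners; C9-C3 is 2.86 Å long (bond order 0.10), C9-C7 is 2.54 Å long (0.11).

Where does the transition state lie? The transition state lies at 39% of the stretch of the path in which the bonds change. How do C9-C3 and C9-C7 stand there? 39% into the stretch of the path in which the bonds change, the electronic energy at B3LYP-D3(BJ)/def2-SVP in the gas phase stands at 5.4 kcal/mol above the complex of the two partners; C9-C3 is 2.53 Å long (bond order 0.36), C9-C7 is 1.95 Å long (0.46). Is the transition state early or late? Judged by how far the bond changes have come, the transition state is early. How high does the path climb to reach it? The calculation gives a barrier of 5.4 kcal/mol above the complex of the two partners, in electronic energy at B3LYP-D3(BJ)/def2-SVP in the gas phase, beside a barrier of 10.9 kcal/mol above the complex of the two partners, in electronic energy at ωB97M-V/def2-TZVP//B3LYP-D3(BJ)/def2-SVP in the gas phase.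

The path runs in one stage.

Back to C9-C3 and C9-C7 once more. 97% into the stretch of the path in which the bonds change, the electronic energy at B3LYP-D3(BJ)/def2-SVP in the gas phase stands at 29.9 kcal/mol below the complex of the two partners; C9-C3 is 1.76 Å long (bond order 0.82), C9-C7 is 1.47 Å long (0.99). The point at 97% of that stretch is not the path's end: its energy stands 20.6 kcal/mol above the minimum at the product end of the path. For the whole step the calculation finds a -50.5 kcal/mol reaction energy between the minima at the two ends of the path, in electronic energy at B3LYP-D3(BJ)/def2-SVP in the gas phase.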